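A methyl group and an oxygen with a silyl group on it sit at one end of the reacting chain; a carbonyl oxygen and a benzene ring with a cyano group at its meta position sit at the other, in `C/[C:8](=[CH:6]/[C:7](c1cccc(C#N)c1)=[O:5])[O:3][SiH3:9]>>C[C:8](/[CH:6]=[C:7](/c1cccc(C#N)c1)[O:5][SiH3:9])=[O:3]`. As drawn, from left to right, this step is a 1,5-shift of a silyl group between the two oxygens of a silyl enol ether of a 1,3-dicarbonyl compound.

Which atom holds which group in the reactant? C8 bears the methyl group and O3, and O3 bears Si9, a silicon with three hydrogens. A double bond joins C8 to C6, which bears one hydrogen. A single bond joins C6 to C7. C7 bears the benzene ring and a double bond to O5, so the reactant has a ketone at C7, and O5 has no bond to silicon.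

What links the two oxygens? The path O3, C8, C6, C7, O5 runs through three carbons. Si9 is bonded to O3 on the left side of the reaction and to O5 on the right.

Which bonds change? O5-Si9 forms, and O3-Si9 breaks. C8-O3 rises to a double bond, and O5-C7 drops to a single bond. C7-C6 rises to a double bond, and C6-C8 drops to a single bond.

Which groups stay in place? The methyl group stays on C8, the hydrogen on C6, the benzene ring on C7, the cyano group on the ring and the three hydrogens on Si9.

What is new in the product, `C[C:8](=[O:3])/[CH:6]=[C:7](\[O:5][SiH3:9])c1cccc(C#N)c1`? It is a silyl enol ether at C7, with the silyl group on O5, and it carries a methyl ketone at C8.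

Geometries from B3LYP-D3(BJ)/def2-SVP; on them electronic energies in the gas phase, barriers from the reactant at its lowest located minimum. At B3LYP-D3(BJ)/def2-SVP this step's barrier is 4.9 kcal/mol, at ωB97M-V/def2-TZVP 4.9 kcal/mol: a move by 0.0 kcal/mol. Of its class 100 steps are computed alike: for them that move has a median of +0.1 kcal/mol, and eight of ten lie between -0.4 kcal/mol and +0.6 kcal/mol: this step lies inside that span. Between B3LYP-D3(BJ)/def2-SVP and ωB97M-V/def2-TZVP the class's median move is small, +0.1 kcal/mol: on a next step of this class computed alike it is the allowance that counts: 0.5 kcal/mol around the barrier at B3LYP-D3(BJ)/def2-SVP with the median added, as in eight of ten or more of these steps. For this step too the sum came within the allowance: 5.0 kcal/mol, 0.1 kcal/mol from its barrier at ωB97M-V/def2-TZVP; with nothing added the two barriers lie 0.0 kcal/mol apart; this step is itself among the 100 steps counted.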